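A: Here is the step as drawn: `[N:6](C)(C)C1CN(c2c(cc3c(n2)n(C2CC2)cc(C(=O)O)c3=O)F)C1.[CH3:1][Cl:2]>>O=C(O)c1c(=O)c2cc(c(N3CC(C3)[N+:6](C)(C)[CH3:1])nc2n(C2CC2)c1)F.[Cl-:2]`. The forecaster thought of two neutral molecules becoming an ion pair, and it reasoned that the step should be strongly uphill.

B: What class of step is that?

A: In kind, the step is a substitution of halide by a tertiary amine. N6-C1 forms and C1-Cl2 breaks.

B: How did the forecaster judge the two partners?

A: The forecaster judged N6 a fairly good nucleophile that should be only moderately hindered. It thought the ring nitrogen and the quinolone system would pull slightly on the electron density at N6. It thought the aryl-bound ring nitrogen would not compete. It expected the unhindered methyl carbon C1 to cost little.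

B: And the height of the barrier?

A: The forecaster reasoned from a simple trialkylamine with this electrophile. It expected the large quinolone framework to stabilise the charge-separated transition state a little through its strong dipole and its ketone and acid groups. It thought a weak association of the two molecules would help too. The forecaster concluded that the barrier should lie somewhat below that of the simple amine.

B: What should the transition state look like?

A: The forecaster reasoned that an endothermic step should place the transition state toward the ion pair. It expected C1-Cl2 to be stretched far beyond its normal length. It expected N6-C1 to be substantially formed but to remain longer than a normal ammonium bond.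

B: Now the calculation. What stands behind its numbers?

A: Both energies and geometries rest on a neural network potential, OrbMol v2. Gas-phase electronic energy is meant, measured from the separate molecules, unless noted.

B: What is the barrier, then?

A: For this step the computation shows a barrier that comes to 26.2 kcal/mol. The blind guess of 19.0 kcal/mol for the barrier proved 7.2 kcal/mol too low. The barrier is that of a single starting conformer.

B: On to the transition state. What do bonds and charges mean here?

A: Charges and Wiberg bond orders are from GFN2-xTB.

B: How does charge divide between the two molecules?

A: The substrate has given up charge at the transition state, and the chloromethane has taken up charge at the transition state.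

B: And the forming bond, N6-C1?

A: The saddle point carries a bond order of 0.42 for N6-C1 at the saddle point. Beside that stand N6-C1 measuring 1.52 Å at the end of the path and N6-C1 measuring 1.94 Å in the transition structure. The forecast of 1.97 Å for N6-C1 proved 0.03 Å too long.

B: The breaking bond, C1-Cl2?

A: Here the saddle point has a bond order of 0.50 for C1-Cl2. The geometries show C1-Cl2 of length 1.78 Å at the reactant end of the path and C1-Cl2 measuring 2.35 Å at the saddle. The guess of 2.35 Å for C1-Cl2 came out right to the printed digit. The potential mimics ωB97M-V in def2-TZVPD.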